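`C[S@:5]([CH2:8][CH3:2])=[N:1]S(=O)(=O)C1CCC1`

S5 carries a methyl group and an ethyl group and is drawn doubly bonded to N1, which bears a sulfonyl group; the sulfonyl sulfur holds two oxygen atoms and a cyclobutyl ring of four carbons. The reaction as drawn is `C[S@:5]([CH2:8][CH3:2])=[N:1]S(=O)(=O)C1CCC1>>[CH2:2]=[CH2:8].C[S:5][NH:1]S(=O)(=O)C1CCC1`. As drawn, from left to right, this step is a syn elimination of a sulfilimine over five centres, the nitrogen taking the beta hydrogen, giving an alkene and a sulfenamide. The reactant is a single molecule, and its ethyl group supplies both reacting carbons: C8 is the methylene carbon bound to S5, and C2 is the terminal methyl carbon, which holds three hydrogen atoms, H2 among them. H2 is the beta hydrogen, and N1 holds no hydrogen in the reactant. The atoms that react lie along one chain, N1, S5, C8, C2 and H2, with N1 and H2 at its two ends. The H2-C2 bond breaks, the H2-N1 bond forms, and in the same step the C8-S5 bond breaks. C2-C8 rises to a double bond. Two molecules result: `[CH2:2]=[CH2:8]`, ethene, with C2 and C8 as its two methylene ends, and `C[S:5][NH:1]S(=O)(=O)C1CCC1`, in which N1 now bears the former H2 and S5, now singly bonded to N1, has lost the ethyl group. In this class one molecule passes through the saddle point; its barriers here are measured from the reactant at its lowest located minimum, at B3LYP-D3(BJ)/def2-SVP, on that level's own geometries and harmonic frequencies, the gas ideal at 1 atm, 298.15 K. To reach a free energy of activation the electronic barrier is corrected for zero-point energy, for thermal enthalpy and, through minus the temperature times its change, for entropy. A correction of -3.9 kcal/mol leads from this step's barrier of 25.1 kcal/mol in electronic energy to 21.2 kcal/mol in free energy. Among 95 steps of this class the correction runs from -4.2 kcal/mol to -3.1 kcal/mol in four cases of five, with -3.6 kcal/mol as its median; the step told here lies inside that range. Take 3.6 kcal/mol off a further step's electronic barrier to estimate its barrier in free energy; of the class's counted steps at least four in five lay within the margin, 0.6 kcal/mol. The rule's answer for this step is 21.5 kcal/mol, the calculated barrier 21.2 kcal/mol; they part by 0.3 kcal/mol: inside the margin. B3LYP-D3(BJ)/def2-SVP puts this step's electronic barrier too low: on the same geometries ωB97M-V/def2-TZVP gives 34.1 kcal/mol.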